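`C[Si](C)(C)C[C:5]#[N+:6][CH-:2][C:3](C#N)=[CH2:8]`

The trimethylsilylmethyl group sits on C5, and C5 is joined by a triple bond to N6, which bears the positive formal charge. N6 is bonded to C2, a carbon with one hydrogen and the negative formal charge. C2 is bonded to C3, which carries the cyano group and a double bond to C8, a methylene end. Read along the chain, the atoms run C5, N6, C2, C3, C8. So the trimethylsilylmethyl group stands on one terminus of the chain of reacting atoms, the cyano group stands next to the other terminus, and C5 and C8 have no bond between them on the left. The reaction as drawn is `C[Si](C)(C)C[C:5]#[N+:6][CH-:2][C:3](C#N)=[CH2:8]>>C[Si](C)(C)C[C:5]1=[N:6][CH:2]=[C:3](C#N)[CH2:8]1`.

The product holds a five-membered ring. C5-C8 is the one bond drawn as forming, and it closes that ring. C3-C8 drops to a single bond and C2-C3 rises to a double bond. C5-N6 is drawn triple on the left and double on the right. Both formal charges are gone on the right, and the cyano group and the trimethylsilylmethyl group stay on the atoms that carried them. The step drawn here, read from left to right, is a 1,5-electrocyclisation of a C-vinyl nitrile ylide. The path runs in one stage.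

The path itself comes from the calculation. The level is B3LYP-D3(BJ)/def2-SVP in the gas phase, the energies are given in electronic energy and a barrier is counted from the minimum at the reactant end of the path, unless something else is named. By bond order is meant the Wiberg bond order in the IAO basis.

The two atoms to watch on the path are C5 and C8, the pair that the new bond joins. In the calculation, the point at 3% of the stretch of the path in which the bonds change has an electronic energy at B3LYP-D3(BJ)/def2-SVP in the gas phase of 8.1 kcal/mol above the minimum at the reactant end of the path, with 2.77 Å for C5-C8 (bond order 0.15).

Where does the transition state lie? On the computed path, the transition state comes at 32% of the stretch of the path in which the bonds change.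

How far has C5-C8 come at that transition state? At the transition state the forming bond stands at 24% of its change in bond order; under 40% counts as early and over 60% as late, so it is early; the per cent of the stretch measures something else, the place on the way.

How high is the barrier? The calculation gives a barrier that comes to 10.7 kcal/mol above the minimum at the reactant end of the path, in electronic energy at B3LYP-D3(BJ)/def2-SVP in the gas phase. Beside it stands a barrier that comes to 8.2 kcal/mol above the minimum at the reactant end of the path, in electronic energy at ωB97M-V/def2-TZVP//B3LYP-D3(BJ)/def2-SVP in the gas phase.

At which place on the path does C5-C8 reach the middle of its change? C5-C8 is half changed at 51% of the stretch of the path in which the bonds change.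

How far has C5-C8 come beyond that place? The point at 74% of the stretch of the path in which the bonds change has an electronic energy at B3LYP-D3(BJ)/def2-SVP in the gas phase of 8.7 kcal/mol below the minimum at the reactant end of the path, with 1.95 Å for C5-C8 (bond order 0.80). At 74% of that stretch the path is not yet at its end: the energy there lies 35.7 kcal/mol above the minimum at the product end of the path. The step has a -44.4 kcal/mol reaction energy between the minima at the two ends of the path, in electronic energy at B3LYP-D3(BJ)/def2-SVP in the gas phase. On the same geometries the more reliable ωB97M-V/def2-TZVP gives this step a reaction energy of -52.2 kcal/mol.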